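`C[C:6](F)=[C:5]=O.C[C:7]1=[CH:9]C1`

A methyl group and a fluorine sit on C6, a methyl group sits on C7, one hydrogen sits on C9, and C5 carries the oxygen: `C[C:6](F)=[C:5]=O.C[C:7]1=[CH:9]C1>>C[C@:6]1(F)[C:5](=O)[C@H:9]2C[C@@:7]12C`.

As drawn, from left to right, this step is a [2+2] cycloaddition of a ketene with an alkene to a cyclobutanone.

What are the two molecules on the left? One is the ketene `C[C:6](F)=[C:5]=O`, with C6 double-bonded to C5 and C5 double-bonded to the oxygen. The other is the cyclopropene `C[C:7]1=[CH:9]C1`, whose three-membered ring holds the C9-C7 double bond and a methylene carbon joined to both C9 and C7.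

What stands on the right? The product `C[C@:6]1(F)[C:5](=O)[C@H:9]2C[C@:7]21C` is a bicyclic ketone: a four-membered ring of C6, C5, C9 and C7 shares the C9-C7 edge with a three-membered ring that contains the methylene carbon.

Which bonds are new, and which are gone? C6-C7 forms, and C5-C9 forms. C6-C5 drops to a single bond, and C9-C7 drops to a single bond.

The comparison is of electronic energies in the gas phase; each reaction energy is taken between the separate, relaxed molecules of the two sides; one set of geometries, optimised at B3LYP-D3(BJ)/def2-SVP, serves both levels. At M06-2X/def2-TZVP this step's reaction energy is -66.7 kcal/mol; at ωB97M-V/def2-TZVP it is -70.1 kcal/mol; that is a shift of -3.4 kcal/mol. For this class (85 counted steps), the shift has its median at -2.9 kcal/mol; -3.6 kcal/mol to -2.5 kcal/mol holds eight of ten; this step, one of those counted, lies inside that span. As to a further step of the class, take 2.9 kcal/mol off its reaction energy at M06-2X/def2-TZVP to estimate the one at ωB97M-V/def2-TZVP, give or take 0.7 kcal/mol, as far as that span reaches from the median; what the margin covers is the shift's spread among the counted steps, not the error of either level. Worked on this step, -66.7 kcal/mol less 2.9 kcal/mol makes -69.6 kcal/mol; the value computed at ωB97M-V/def2-TZVP is -70.1 kcal/mol; the difference, 0.5 kcal/mol, is inside the margin.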